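`CC(=O)c1ccc([C:9]#[N+:5][N-:6][C:8](C)=[O:7])cc1`

Which bonds have to be made and broken among C9, N5, N6, C8 and O7 in `CC(=O)c1ccc([C:9]#[N+:5][N-:6][C:8](C)=[O:7])cc1>>CC(=O)c1ccc(-[c:9]2[o:7][c:8](C)[n:6][n:5]2)cc1`? The step drawn here, read from left to right, is a ring closure of an N-acyl nitrile imine to a 1,3,4-oxadiazole. Read the left side along its chain, and you meet a benzene ring with two groups para to each other. One of them is an acetyl group, drawn the same on both sides of the arrow, and it takes no part in the bond changes. The other group begins at C9, the carbon bonded directly to the ring. C9 has a triple bond to N5, and N5 bears a formal positive charge. N5 is bonded to N6, which bears a formal negative charge. N6 is bonded to C8, and C8 carries a methyl group and a double bond to O7.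

What has to happen to these atoms? The terminal oxygen O7 has to reach C9: C9-O7 forms, and it is the one new bond of the step. Does anything break outright? Nothing does: every pair of atoms bonded on the left stays bonded on the right, and the remaining changes are changes of bond order. C8-O7 drops to a single bond. N6-C8 rises to a double bond. C9-N5, drawn as a triple bond in the reactant, drops to a double bond.

What is new on the right? The product has a five-membered ring holding one oxygen and two nitrogens, and its formal charges are gone. C9 now bears O7, N5 and the benzene ring, and C8 bears O7, N6 and the methyl group.

Both barriers are electronic energies in the gas phase, counted from the reactant at its lowest located minimum, on geometries from B3LYP-D3(BJ)/def2-SVP. The barrier of this step: 6.0 kcal/mol at B3LYP-D3(BJ)/def2-SVP; 5.8 kcal/mol at B3LYP-D3(BJ)/def2-TZVP; the move, -0.2 kcal/mol. Among the 97 steps of its class computed alike the median move is -0.2 kcal/mol; between -0.9 kcal/mol and -0.1 kcal/mol lie eight of ten: this step lies inside that span. The class's median move, -0.2 kcal/mol, is small: what counts on a next step of this class computed alike is the allowance: the barrier at B3LYP-D3(BJ)/def2-SVP with the median added came within 0.7 kcal/mol of the barrier at B3LYP-D3(BJ)/def2-TZVP in eight of ten or more of these steps. For this step too the sum came within the allowance: 5.8 kcal/mol, 0.0 kcal/mol from its barrier at B3LYP-D3(BJ)/def2-TZVP; without the median added the miss is 0.2 kcal/mol; this step is itself among the 97 steps counted.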